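`C1CC1[N+:1](=[CH2:8])[O-:3].CN(C)/[CH:2]=[CH:4]/C#N`

Look at the groups before anything else. On one molecule, the nitrogen N1 carries a cyclopropyl ring, the oxygen O3 and the methylene end C8. On the other, C2 of the alkene bears a dimethylamino group and C4 bears a cyano group. Here is the reaction as drawn: `C1CC1[N+:1](=[CH2:8])[O-:3].CN(C)/[CH:2]=[CH:4]/C#N>>CN(C)[C@H:2]1[O:3][N:1](C2CC2)[CH2:8][C@@H:4]1C#N`. As drawn, from left to right, this step is a 1,3-dipolar cycloaddition of a nitrone to an alkene.

What has to change? Two bonds form, C8-C4 and O3-C2, and the drawn product closes a five-membered ring through C2, O3, N1, C8 and C4. C8-N1 drops to a single bond, and so does C4-C2.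

The calculation locates the saddle point and the minima on both sides at B3LYP-D3(BJ)/def2-SVP, the geometry's own level. This saddle point has the endo shape, with the cyano group as the reference. Every other level you meet now is a single point on those geometries. How high is the barrier at each level? How far does the number differ from level to level? Keep both questions open for a moment.

Here is how to read what comes: unless the sentence names something else, read every energy as electronic energy at B3LYP-D3(BJ)/def2-SVP in the gas phase and every barrier as measured from the separated molecules.

Take the shifts before the barriers. What does going to B3LYP/6-31G(d) do? Set against B3LYP-D3(BJ)/def2-SVP, B3LYP/6-31G(d)//B3LYP-D3(BJ)/def2-SVP raises the barrier, counted from the separated molecules, by 8.7 kcal/mol; both barriers are in electronic energy in the gas phase. And with the basis set swapped, at B3LYP/def2-SVP? Set against B3LYP-D3(BJ)/def2-SVP, B3LYP/def2-SVP//B3LYP-D3(BJ)/def2-SVP raises the barrier, counted from the separated molecules, by 9.6 kcal/mol; both barriers are in electronic energy in the gas phase. What about another functional with another basis set, M06-2X/def2-TZVP? Set against B3LYP-D3(BJ)/def2-SVP, M06-2X/def2-TZVP//B3LYP-D3(BJ)/def2-SVP raises the barrier, counted from the separated molecules, by 5.2 kcal/mol; both barriers are in electronic energy in the gas phase.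

Where do the barriers themselves stand? On the geometries optimised at B3LYP-D3(BJ)/def2-SVP, the saddle point's and those of the minima on both sides, the barrier in electronic energy above the separated molecules in the gas phase comes to 7.1 kcal/mol at B3LYP-D3(BJ)/def2-SVP, 15.8 kcal/mol at B3LYP/6-31G(d), 16.7 kcal/mol at B3LYP/def2-SVP and 12.3 kcal/mol at M06-2X/def2-TZVP.

Now look at the far end of the path: what does each level give you for the whole step? You begin with a -20.8 kcal/mol reaction energy between the separate, relaxed molecules of the two sides, in electronic energy at B3LYP-D3(BJ)/def2-SVP in the gas phase. The first single point then has a -16.4 kcal/mol reaction energy between the separate, relaxed molecules of the two sides, in electronic energy at B3LYP/6-31G(d)//B3LYP-D3(BJ)/def2-SVP in the gas phase. Its companion with the other basis set brings a -13.8 kcal/mol reaction energy between the separate, relaxed molecules of the two sides, in electronic energy at B3LYP/def2-SVP//B3LYP-D3(BJ)/def2-SVP in the gas phase. The final single point brings a -25.3 kcal/mol reaction energy between the separate, relaxed molecules of the two sides, in electronic energy at M06-2X/def2-TZVP//B3LYP-D3(BJ)/def2-SVP in the gas phase.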